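Which bonds have to be made and broken in the step `[H]/[N:1]=[N:4]/[CH:6](O)[C:2](=O)OC>>CO[C:2](=O)[NH:1]/[N:4]=[CH:6]/O`, and what do the reacting atoms bear on either side of it?

N1-C2 has to be made and C2-C6 has to be broken. In this step, as in every member of its class, a carbon-nitrogen bond forms, a carbon-carbon bond breaks, a carbon-nitrogen single bond becomes a double bond and a nitrogen-nitrogen double bond becomes a single bond; the members are steps that start from one molecule, all from a public data set and recomputed here. Of a structure only the changing bonds, and which of them have an atom in common, decide on membership; 10 non-hydrogen atoms is the largest member's size.

The reactant is an open-chain monosubstituted diazene. N1 bears a hydrogen atom and is double-bonded to N4, and N4 is single-bonded to C6. C6 is a saturated carbon that bears one hydrogen atom, a hydroxyl group and C2. C2 is the carbon of a methyl ester: it carries a carbonyl oxygen and a methoxy group, and its third neighbour is C6. N1 stands two bonds from C6, through N4, and the ester carbon C2 changes its partner from C6 to N1. C6-N4 rises to a double bond and N1-N4 drops to a single bond. At the saddle point the reacting atoms N1, C2, C6 and N4 form a ring of four atoms. The product is an open-chain methyl carbamate, an isomer of the reactant, and both molecules are neutral as drawn. In it N1 bears C2, a hydrogen atom and N4, while N4 is double-bonded to C6, which bears a hydrogen atom and a hydroxyl group.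

Both barriers count from the minimum at the reactant end of the path, at B3LYP-D3(BJ)/def2-SVP, with geometries and harmonic frequencies of that level, as an ideal gas at 298.15 K and 1 atm; in this class one molecule passes through the saddle point. Zero-point energy, thermal enthalpy and entropy all change on the way up; the first two changes, and minus the temperature times the third, make the electronic barrier a free energy of activation. -1.8 kcal/mol: that is the correction of this step, whose barrier is 52.4 kcal/mol in electronic energy and 50.6 kcal/mol in free energy. 31 steps counted for the class: a median correction of -1.6 kcal/mol, four in five between -2.7 kcal/mol and -0.6 kcal/mol; this step's correction lies inside that range. On a further step of the class take 1.6 kcal/mol off the electronic barrier and keep a margin of 1.1 kcal/mol: that held in at least four of five counted steps. Checked on this step itself: 50.8 kcal/mol from the rule, 50.6 kcal/mol from the calculation, a distance of 0.2 kcal/mol, inside the margin.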